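Student: How do I get from these two drawings to a barrier and to where the transition state sits?

Here is the problem as I would pose it. Consider `C[C:7](N)=[O:4].N[N:2](N)[CH3:6]>>C[C:7](N)([O:4][CH3:6])[N:2](N)N`. What is the barrier of this step, and is its transition state nearer the reactant side, nearer the product side, or between them? On the convention: unless something else is named, an energy here is an electronic energy at B3LYP-D3/TZVP in the gas phase, and a barrier is counted from the separate reactants, each as the data set optimised it on its own. The energies are the RGD1 data set's own, at B3LYP-D3/TZVP; the set assigned the saddle point to this reaction with a trained classifier and reports no path followed from it at a DFT level; bond orders and charges are ours, at B3LYP-D3(BJ)/def2-SVP on the data set's geometries.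

Now the solution, and we begin by reading the drawings. One reactant is an amide, `C[C:7](N)=[O:4]`, in which C7 carries a methyl group, an amino group and the doubly bonded O4. The other reactant, `[CH3:6][N:2](N)N`, has a nitrogen N2 that carries two amino groups and the methyl carbon C6. In the product, `[CH3:6][O:4][C:7](C)(N)[N:2](N)N`, C7 has four single bonds, one of them to N2, and O4 holds the methyl carbon C6.

Compare the two sides bond by bond. N2-C7 forms. C6-O4 forms. C6-N2 breaks. C7-O4 drops to a single bond. The atoms N2, C7, O4 and C6 therefore make up a ring of four atoms at the saddle point, and the methyl group sits between the nitrogen it belonged to and the oxygen that holds it in the product.

What does that ring look like? The calculation gives 1.60 Å for N2-C7 and 2.10 Å for C6-O4 and 2.12 Å for C6-N2 at the transition state.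

How far has each bond come, and do the two new bonds stand equally? To read the next numbers, note that the charges are IAO charges and the bond orders are of Wiberg's kind, in the IAO basis, at B3LYP-D3(BJ)/def2-SVP on the data set's geometries. For the new bonds, N2-C7 stands at 80% of its change in bond order at the transition state, and C6-O4 stands at 42% of its change in bond order. In short, N2-C7 is further along than C6-O4 at the transition state. For the bond that breaks, C6-N2 stands at 58% of its change in bond order at the transition state. The carbonyl bond shows a bond order of 1.17 for C7-O4.

Where does the transition state sit overall? By the calculation, the three forming and breaking bonds have made 60% of their change in bond order on average, and the transition state is central.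

How high is the climb? The calculation gives a 74.4 kcal/mol barrier in electronic energy at B3LYP-D3/TZVP in the gas phase (above the separate reactants, each as the data set optimised it on its own).

How do the two sides compare in energy? The calculation gives a reaction energy of 14.7 kcal/mol in electronic energy at B3LYP-D3/TZVP in the gas phase (between the molecules of the two sides, each as the data set optimised it on its own).

And what does the back reaction cost? For that direction the calculation gives a reverse barrier of 59.7 kcal/mol in electronic energy at B3LYP-D3/TZVP in the gas phase (above the product as the data set optimised it on its own).

The answer: a barrier of 74.4 kcal/mol in electronic energy at B3LYP-D3/TZVP in the gas phase (above the separate reactants, each as the data set optimised it on its own); a central transition state.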